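Which groups stand on the atoms that react in `COC(=O)[C:3]1=[C:9](C=O)[N:6](C)[C:7](=[O:1])[C:10]1=[O:2]>>COC(=O)[C:3](/[C:9](C=O)=[N:6]/C)=[C:10]=[O:2].[C-:7]#[O+:1]`?

As drawn, from left to right, this step is a loss of carbon monoxide from a pyrrole-2,3-dione to an imidoylketene.

The reactant is a ring of five atoms, read round as C3, C9, N6, C7 and C10. C3 bears a methyl ester group and C9 bears a formyl group, and these two carbons share the one carbon-carbon double bond of the ring. N6 lies between C9 and C7 and bears a methyl group. C7 and C10 are bonded to each other, and each is a carbonyl carbon: C7 bears O1 and C10 bears O2. The bond from C10 to C3 closes the ring.

Which bonds break? C7 has two bonds within the ring, one to N6 and one to C10. N6-C7 breaks and C7-C10 breaks. These are the two bonds that break in this step, and no bond forms between atoms that were unbonded in the reactant.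

What becomes of C7 and O1? They end as carbon monoxide. C7-O1 rises to a triple bond, drawn with a formal negative charge on C7 and a formal positive charge on O1.

What is new in the open chain? N6-C9 rises to a double bond, so the new carbon-nitrogen double bond has the methyl group on N6 and the formyl group on C9. C3-C9 drops to a single bond. C10-C3 rises to a double bond, and C3 keeps its methyl ester group. C10 now bears two double bonds, one to C3 and one to O2; C10-O2 is drawn as a double bond on both sides of the arrow.

In this class one molecule passes through the saddle point; level, geometries and harmonic frequencies: B3LYP-D3(BJ)/def2-SVP, gas phase; both barriers count from the reactant at its lowest located minimum.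

Zero-point energy is what a molecule's vibrations keep at absolute zero; a barrier takes in its change from starting point to saddle point.

In electronic energy 44.8 kcal/mol, with zero-point energy 41.4 kcal/mol: this reaction's correction comes to -3.4 kcal/mol.

In the 176 reactions counted for this class the median correction is -3.5 kcal/mol, four in five from -3.7 kcal/mol to -3.2 kcal/mol.

Taking 3.5 kcal/mol off the electronic barrier of each of these reactions gave the one with zero-point energy to within 0.3 kcal/mol in at least four cases in five: the margin to keep.

For this reaction the median correction gives 41.3 kcal/mol, the computed barrier 41.4 kcal/mol: a gap of 0.1 kcal/mol, inside the margin.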